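The ring of atoms in which the bonds change is the first thing to pin down, and the reaction as drawn shows which atoms it takes: `N#Cc1cccc([N:7]=[N+:3]=[N-:6])c1.C/[CH:9]=[CH:4]\[N+](=O)[O-]>>C[C@@H:9]1[N:6]=[N:3][N:7](c2cccc(C#N)c2)[C@@H:4]1[N+](=O)[O-]`. The azide chain runs N7, N3, N6, with N7 attached to the benzene ring that also carries the cyano group. The alkene joins C4, which bears the nitro group, to C9, which bears the methyl group. In the product N7 is bonded to C4 and N6 to C9: N7-C4 and N6-C9 are the two new bonds, and they close a ring of five atoms. C4-C9 drops to a single bond, and so does N7-N3. The step drawn here, read from left to right, is a 1,3-dipolar cycloaddition of an azide to an alkene. At the saddle point the reacting atoms form a ring of five atoms.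

A drawing lists bonds and gives no height. A sceptic therefore asks where that saddle point was found. It was optimised at B3LYP-D3(BJ)/def2-SVP, as were the minima on both sides, and every other level named here is a single point on those geometries.

Three things stay open. How high is the saddle point? What energy lies between the two sides? And how far do those two numbers differ from one level to the next?

The level is B3LYP-D3(BJ)/def2-SVP in the gas phase, the energies are given in electronic energy and a barrier is counted from the separated molecules, unless something else is named. For the height, the calculation arrives at a barrier of 12.3 kcal/mol above the separated molecules, in electronic energy at B3LYP-D3(BJ)/def2-SVP in the gas phase. Between the two sides stands a reaction energy of -29.8 kcal/mol between the separate, relaxed molecules of the two sides, in electronic energy at B3LYP-D3(BJ)/def2-SVP in the gas phase.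

Can a number from a single level be taken on trust before it has been set beside another? The basis set is the place to begin, with the same name of method kept. That single point yields a barrier of 16.7 kcal/mol above the separated molecules, in electronic energy at B3LYP-D3(BJ)/def2-TZVP//B3LYP-D3(BJ)/def2-SVP in the gas phase. Its counterpart for the two sides is a reaction energy of -23.0 kcal/mol between the separate, relaxed molecules of the two sides, in electronic energy at B3LYP-D3(BJ)/def2-TZVP//B3LYP-D3(BJ)/def2-SVP in the gas phase. What is the shift? With B3LYP-D3(BJ)/def2-SVP as the reference, B3LYP-D3(BJ)/def2-TZVP//B3LYP-D3(BJ)/def2-SVP gives a barrier, counted from the separated molecules, that is 4.4 kcal/mol higher, in electronic energy in the gas phase.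

What happens when method and basis set are both exchanged? The next single point brings a barrier of 16.9 kcal/mol above the separated molecules, in electronic energy at M06-2X/6-311+G(d,p)//B3LYP-D3(BJ)/def2-SVP in the gas phase. For the two sides it brings a reaction energy of -34.0 kcal/mol between the separate, relaxed molecules of the two sides, in electronic energy at M06-2X/6-311+G(d,p)//B3LYP-D3(BJ)/def2-SVP in the gas phase. With B3LYP-D3(BJ)/def2-SVP as the reference, M06-2X/6-311+G(d,p)//B3LYP-D3(BJ)/def2-SVP gives a barrier, counted from the separated molecules, that is 4.6 kcal/mol higher, in electronic energy in the gas phase.

One level remains to be questioned, on the same two counts. Its single point comes to a barrier of 17.9 kcal/mol above the separated molecules, in electronic energy at ωB97X-D/6-311+G(d,p)//B3LYP-D3(BJ)/def2-SVP in the gas phase. The two sides stand at a reaction energy of -33.6 kcal/mol between the separate, relaxed molecules of the two sides, in electronic energy at ωB97X-D/6-311+G(d,p)//B3LYP-D3(BJ)/def2-SVP in the gas phase. And its shift? With B3LYP-D3(BJ)/def2-SVP as the reference, ωB97X-D/6-311+G(d,p)//B3LYP-D3(BJ)/def2-SVP gives a barrier, counted from the separated molecules, that is 5.6 kcal/mol higher, in electronic energy in the gas phase.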